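`c1coc(/[N:6]=[CH:2]/[C:1]2=[C:7]([CH3:4])CCC2)c1>>c1coc([NH:6]/[CH:2]=[C:1]2/CCC[C:7]2=[CH2:4])c1`

`C1CC(/[N:6]=[CH:2]/[C:1]2=[C:7]([CH3:4])CCC2)C1>>C1CC([NH:6]/[CH:2]=[C:1]2/CCC[C:7]2=[CH2:4])C1`

Each of the two reactions drawn here, read from left to right, is a [1,5] sigmatropic shift of hydrogen from a methyl group, cis to the imine carbon and facing the lone pair of nitrogen, to the nitrogen of a 1-azadiene, giving a dienamine.

Both reactions share the same reacting chain of atoms: N6, C2, C1, C7 and C4. In each reactant, C1 and C7 are neighbouring members of a ring of five carbon atoms and are doubly bonded to each other. C1 carries the imine carbon C2, which bears one hydrogen and is doubly bonded to N6. C7 carries the methyl carbon C4, and H4 is one of the three hydrogens on C4. In both reactions H4-N6 forms and H4-C4 breaks. In the same step, C2-N6 drops to a single bond, C1-C2 rises to a double bond, C7-C1 drops to a single bond, and C4-C7 rises to a double bond. The one group that is changed stands directly on N6, the atom that gains H4. The 2-furyl member has there a five-membered ring of four carbons and one oxygen, bonded to N6 through a ring carbon next to the oxygen. The cyclobutyl member has a saturated ring of four carbons, bonded to N6 through one ring carbon. Each product has N6 bonded to the former H4, C2 and that ring group. C2 is doubly bonded to C1, and C4 is a methylene end doubly bonded to C7.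

A gap is called only where it is larger than 1.0 kcal/mol; the zero of both barriers is the reactant at its lowest located minimum; electronic energy and the gas phase apply to every barrier here; the geometries come from B3LYP-D3(BJ)/def2-SVP for both levels.

The barriers at B3LYP/def2-SVP are 32.9 kcal/mol for the 2-furyl member and 30.7 kcal/mol for the cyclobutyl member; the cyclobutyl member's is the lower by 2.2 kcal/mol.

At B3LYP-D3(BJ)/def2-SVP the barrier is 31.8 kcal/mol for the 2-furyl member and 29.4 kcal/mol for the cyclobutyl member; the gap is 2.4 kcal/mol, and the lower barrier is the cyclobutyl member's.

From B3LYP/def2-SVP to B3LYP-D3(BJ)/def2-SVP the 2-furyl member's barrier moves by -1.1 kcal/mol and the cyclobutyl member's by -1.3 kcal/mol; the gap, the cyclobutyl member's barrier less the 2-furyl member's, goes from -2.2 kcal/mol to -2.4 kcal/mol: a move of 0.2 kcal/mol.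

Across 188 counted pairs of 146 reactions in this class, the median size of a barrier's move is 0.6 kcal/mol, that of a gap's move 0.2 kcal/mol; 0.4 kcal/mol or less is the move of eight gaps in ten; where the gap is called at B3LYP/def2-SVP, in 112 pairs, the order holds at B3LYP-D3(BJ)/def2-SVP in 102, turns in none and is too close to call in 10; the class's count takes in this pair too.

If a further pair of this class is in question, what the gap is at B3LYP/def2-SVP serves as the estimate at B3LYP-D3(BJ)/def2-SVP, and eight of ten stay within 0.4 kcal/mol of that; against a gap's 0.2 kcal/mol, a barrier's own median move is 0.6 kcal/mol: twice as much or more; the 0.4 kcal/mol comes from the spread of the gaps' moves and says nothing of the error of either level.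

This pair's own move of the gap, 0.2 kcal/mol, lies within the 0.4 kcal/mol that covers eight cases of ten; and the order stands: the lower barrier is the cyclobutyl member's at B3LYP/def2-SVP and at B3LYP-D3(BJ)/def2-SVP.

How often such an estimate holds was counted on some computed cases of the class; for further cases it may hold less often.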